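As drawn, `O[C:7](O)=[NH:4]` carries two hydroxyl groups on C7, and C7 is doubly bonded to N4, which bears one hydrogen. Its partner `NCC[CH3:8]` offers the terminal methyl carbon C8 of a three-carbon chain; the amino group sits at the other terminus of that chain, two carbons removed from C8. No unsaturation stands next to C8. The product `NCC[CH2:8][C:7](O)(O)[NH2:4]` is one molecule.

Setting the drawn reactants beside the drawn product gives the bookkeeping. C7-C8 forms and N4-H8 forms, while C8-H8 breaks. C7-N4 drops to a single bond. The four reacting atoms C7, N4, H8 and C8 make up a four-membered ring at the saddle point.

What would one expect from the structures alone? The forecaster reasoned that the carbon-hydrogen bond to be given up is strong and unpolarised, and that the distant amino group could not stabilise charge developing at C8. It reasoned that a four-centred arrangement should mean poor orbital overlap. The forecaster argued that the two hydroxyl groups donate lone-pair density into the double bond, so that C7 should be a poorer electrophile and N4 somewhat more basic. The forecaster thought that this would help the hydrogen transfer somewhat, and that the carbon-carbon bond would gain nothing from it. The forecaster concluded that the barrier should be of the kind met in thermal four-centred additions of alkane carbon-hydrogen bonds to polar double bonds. For the geometry, it expected H8 to sit roughly equidistant between C8 and N4, and it expected the carbon-carbon contact to remain long. Measured as fractional change in bond order, the nitrogen-hydrogen bond was expected to be the further along of the two new bonds.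

The geometry comes first. The calculation places the saddle point at 2.56 Å for C7-C8 and 1.17 Å for N4-H8 and 1.70 Å for C8-H8 at the transition state. H8 thus sits closer to N4 than to C8, rather than roughly equidistant as forecast. On the carbon-carbon contact: the forecast of 2.15 Å for C7-C8 came out 0.41 Å too short. On the bond from nitrogen to hydrogen: the forecast of 1.35 Å for N4-H8 came out 0.18 Å too long.

Distances alone do not say how far each bond has changed, and for that a definition is needed: by bond order is meant the Wiberg bond order in the IAO basis, by charge the IAO charge, at B3LYP-D3(BJ)/def2-SVP on the data set's geometries. The calculation gives a bond order of 0.14 for C7-C8 at the transition state, a bond order of 0.54 for N4-H8 and a bond order of 0.25 for C8-H8. As shares of the whole change, C7-C8 has made 15% of its change in bond order, and N4-H8 has made 58% of its change in bond order. For the breaking bond, C8-H8 has made 74% of its change in bond order. On the two new bonds: the blind forecast that N4-H8 would be further along than C7-C8 at the transition state holds: at the transition state, C7-C8 is less advanced than N4-H8. The double bond of the acceptor is represented by a bond order of 1.28 for C7-N4 at the transition state.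

Where does the charge reside in this four-membered ring? The calculation finds C8 with a charge of -0.68 e and C7 with a charge of 0.65 e, the two carbon atoms that are to be joined. Between them stand H8 with a charge of 0.28 e and N4 with a charge of -0.55 e.

On the position of the saddle point between the two sides, on average the three forming and breaking bonds stand at 49% of their change in bond order, and the transition state is central. How evenly the bonds share in that average is expressed by a synchronicity of 0.65 at the transition state.

The energies need their convention stated: the level is B3LYP-D3/TZVP in the gas phase and the energies are given in electronic energy, unless something else is named; a barrier is counted from the separate reactants, each as the data set optimised it on its own. The energies are the RGD1 data set's own, at B3LYP-D3/TZVP; the set assigned the saddle point to this reaction with a trained classifier and reports no path followed from it at a DFT level; bond orders and charges are ours, at B3LYP-D3(BJ)/def2-SVP on the data set's geometries. The calculation gives a 78.3 kcal/mol barrier in electronic energy at B3LYP-D3/TZVP in the gas phase (above the separate reactants, each as the data set optimised it on its own). On the barrier height: the blind forecast of 58.0 kcal/mol for the barrier in electronic energy at B3LYP-D3/TZVP in the gas phase (above the separate reactants, each as the data set optimised it on its own) came out 20.3 kcal/mol too low. The comparison of the two sides yields a reaction energy of -20.1 kcal/mol in electronic energy at B3LYP-D3/TZVP in the gas phase (between the molecules of the two sides, each as the data set optimised it on its own). For the way back, the calculation gives a reverse barrier in electronic energy at B3LYP-D3/TZVP in the gas phase (above the product as the data set optimised it on its own) that comes to 98.4 kcal/mol.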